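Student: Here is the step, `C=C/C=C/[c:3]1o[cH:8][cH:6][cH:7]1.COC(=O)[CH:5]=[CH2:2]>>C=C/C=C/[C@:3]12O[C@H:8]([CH:6]=[CH:7]1)[C@H:5](C(=O)OC)[CH2:2]2`; how high is its barrier, and how far does that number differ from one level of theory to the next?

Tutor: Let us begin with the bonds. Two have to be made, C3-C2 and C8-C5, and no bond breaks outright as drawn. The others change their order. In the five-membered ring of the first reactant, C3-C7 and C6-C8 drop to single bonds, and C7-C6 rises to a double bond. In the second reactant, C2-C5 drops to a single bond. C2 is the methylene end of that molecule, and C5 carries the ester group. The ring oxygen ends up as a bridge between C3 and C8, and C3 keeps its side chain.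

As drawn, from left to right, this step is a Diels-Alder reaction.

The saddle point and the minima on both sides were optimised at B3LYP-D3(BJ)/def2-SVP, with its shape endo and its reacting atoms in a ring of six atoms. Every other level is a single point on those structures. Three questions are open. How high is the saddle point at the level where it was found? What do the other three levels give? How far does each of them lie from that first value?

One convention comes before any number: unless something else is named, an energy here is an electronic energy at B3LYP-D3(BJ)/def2-SVP in the gas phase and a barrier is counted from the separated molecules. The calculation assigns this step an 18.1 kcal/mol barrier at B3LYP-D3(BJ)/def2-SVP in the gas phase, in electronic energy, above the separated molecules. The first single point returns an 18.1 kcal/mol barrier at ωB97X-D/def2-SVP//B3LYP-D3(BJ)/def2-SVP in the gas phase, in electronic energy, above the separated molecules. The second brings a 19.0 kcal/mol barrier at ωB97M-V/def2-TZVP//B3LYP-D3(BJ)/def2-SVP in the gas phase, in electronic energy, above the separated molecules. The third gives a 17.8 kcal/mol barrier at M06-2X/6-311+G(d,p)//B3LYP-D3(BJ)/def2-SVP in the gas phase, in electronic energy, above the separated molecules.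

Now take the other end of the path, where the product stands against the reactants. On the optimised structures, the step has a -3.2 kcal/mol reaction energy at B3LYP-D3(BJ)/def2-SVP in the gas phase, in electronic energy, between the separate, relaxed molecules of the two sides. The first single point returns a -10.8 kcal/mol reaction energy at ωB97X-D/def2-SVP//B3LYP-D3(BJ)/def2-SVP in the gas phase, in electronic energy, between the separate, relaxed molecules of the two sides. The second brings a -10.5 kcal/mol reaction energy at ωB97M-V/def2-TZVP//B3LYP-D3(BJ)/def2-SVP in the gas phase, in electronic energy, between the separate, relaxed molecules of the two sides. The third gives a -8.5 kcal/mol reaction energy at M06-2X/6-311+G(d,p)//B3LYP-D3(BJ)/def2-SVP in the gas phase, in electronic energy, between the separate, relaxed molecules of the two sides.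

That leaves your second question, and we can take the barriers in the same order as before. To begin, in electronic energy in the gas phase, the change from B3LYP-D3(BJ)/def2-SVP to ωB97X-D/def2-SVP//B3LYP-D3(BJ)/def2-SVP moves the barrier, counted from the separated molecules, by 0.0 kcal/mol: the two values count as about the same. Next, in electronic energy in the gas phase, the change from B3LYP-D3(BJ)/def2-SVP to ωB97M-V/def2-TZVP//B3LYP-D3(BJ)/def2-SVP moves the barrier, counted from the separated molecules, by 0.9 kcal/mol: the two values count as about the same. Finally, in electronic energy in the gas phase, the change from B3LYP-D3(BJ)/def2-SVP to M06-2X/6-311+G(d,p)//B3LYP-D3(BJ)/def2-SVP moves the barrier, counted from the separated molecules, by 0.3 kcal/mol: the two values count as about the same.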